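`Cl[C:2]([CH:3]=[CH2:8])=[CH2:4].Clc1ccccc1[CH:7]=[O:9]`

A chlorine sits on C2, the carbon that carries the methylene end C4 and the vinyl group of C3 and C8. In the other molecule, C7 is an aldehyde carbon double-bonded to O9, and it is attached to a benzene ring with a chlorine on the adjacent ring carbon. The reaction as drawn is `Cl[C:2]([CH:3]=[CH2:8])=[CH2:4].Clc1ccccc1[CH:7]=[O:9]>>Clc1ccccc1[C@H:7]1[CH2:4][C:2](Cl)=[CH:3][CH2:8][O:9]1`. The step drawn here, read from left to right, is a hetero-Diels-Alder reaction of a diene with a heterodienophile.

Which bonds change in the drawing? C4-C7 forms and C8-O9 forms, and a ring of six atoms closes, made up of C7, C4, C2, C3, C8 and O9. C2-C3 rises to a double bond. C4-C2 drops to a single bond, C3-C8 drops to a single bond and C7-O9 drops to a single bond.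

At which level were the structures found? The saddle point and the minima on both sides were optimised at B3LYP-D3(BJ)/def2-SVP, and each of the other levels is a single point on those geometries. At the saddle point the reacting atoms form a ring of six atoms, and the shape is exo.

How far does the barrier differ from level to level? Here the level is B3LYP-D3(BJ)/def2-SVP in the gas phase, energies are told in electronic energy and a barrier is measured from the separated molecules, save where something else is named. Five single points stand beside the geometry's own level. For the first of them, in electronic energy in the gas phase, the change from B3LYP-D3(BJ)/def2-SVP to B3LYP/6-31G(d)//B3LYP-D3(BJ)/def2-SVP raises the barrier, counted from the separated molecules, by 8.0 kcal/mol. The next single point keeps that functional on another basis set, and in electronic energy in the gas phase, the change from B3LYP-D3(BJ)/def2-SVP to B3LYP/def2-SVP//B3LYP-D3(BJ)/def2-SVP raises the barrier, counted from the separated molecules, by 8.8 kcal/mol. Another functional comes next, and in electronic energy in the gas phase, the change from B3LYP-D3(BJ)/def2-SVP to PBE0-D3(BJ)/def2-TZVP//B3LYP-D3(BJ)/def2-SVP moves the barrier, counted from the separated molecules, by 0.2 kcal/mol: the two values count as about the same. The basis set stays for the following single point, with another functional again, and in electronic energy in the gas phase, the change from B3LYP-D3(BJ)/def2-SVP to ωB97M-V/def2-TZVP//B3LYP-D3(BJ)/def2-SVP raises the barrier, counted from the separated molecules, by 5.3 kcal/mol. For the last of the five, in electronic energy in the gas phase, the change from B3LYP-D3(BJ)/def2-SVP to ωB97X-D/def2-SVP//B3LYP-D3(BJ)/def2-SVP raises the barrier, counted from the separated molecules, by 3.9 kcal/mol.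

What are the barriers themselves? One set of structures, the saddle point and the minima on both sides as optimised at B3LYP-D3(BJ)/def2-SVP, gives a barrier in electronic energy above the separated molecules in the gas phase of 18.9 kcal/mol at B3LYP-D3(BJ)/def2-SVP, 26.9 kcal/mol at B3LYP/6-31G(d), 27.7 kcal/mol at B3LYP/def2-SVP, 19.1 kcal/mol at PBE0-D3(BJ)/def2-TZVP, 24.2 kcal/mol at ωB97M-V/def2-TZVP and 22.8 kcal/mol at ωB97X-D/def2-SVP.

What do the same levels give for the reaction as a whole? The geometry's own level returns a -25.9 kcal/mol reaction energy in electronic energy between the separate, relaxed molecules of the two sides at B3LYP-D3(BJ)/def2-SVP in the gas phase. The first single point comes to a -19.1 kcal/mol reaction energy in electronic energy between the separate, relaxed molecules of the two sides at B3LYP/6-31G(d)//B3LYP-D3(BJ)/def2-SVP in the gas phase. The second stands at a -19.0 kcal/mol reaction energy in electronic energy between the separate, relaxed molecules of the two sides at B3LYP/def2-SVP//B3LYP-D3(BJ)/def2-SVP in the gas phase. The third yields a -30.1 kcal/mol reaction energy in electronic energy between the separate, relaxed molecules of the two sides at PBE0-D3(BJ)/def2-TZVP//B3LYP-D3(BJ)/def2-SVP in the gas phase. The fourth returns a -27.6 kcal/mol reaction energy in electronic energy between the separate, relaxed molecules of the two sides at ωB97M-V/def2-TZVP//B3LYP-D3(BJ)/def2-SVP in the gas phase. The fifth comes to a -31.9 kcal/mol reaction energy in electronic energy between the separate, relaxed molecules of the two sides at ωB97X-D/def2-SVP//B3LYP-D3(BJ)/def2-SVP in the gas phase.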